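What could the forecaster see? It saw the structures, the list of bonds that change, the level, the medium and the question put to it. What it never saw was any number from the calculation. You get the same view, so look at the reaction: `C[CH:7](C)[C:9](O)(O)[C:8](=O)O>>C[C:7](C)=[C:9](O)O.O=[CH:8]O`.

Read the left side with care. C9 carries two hydroxyl groups and is bonded to C7 and to C8. C7 carries two methyl groups and H7. C8 is the carboxyl carbon. Now read across the arrow: C8-H7 forms, C7-H7 breaks, C9-C8 breaks, and C9-C7 rises to a double bond. Four atoms, H7, C7, C9 and C8, make up the ring of the reacting atoms.

What can you reason from that alone? The forecaster reasoned that this four-center shift would force the migrating hydrogen into a bent, poorly overlapping arrangement. It judged that this geometric penalty would weigh heavily on the barrier. Some help was expected from the substituents. The two hydroxyl groups on C9 should donate into the developing double bond. The two methyl groups on C7 should make H7 easier to loosen. The forecaster concluded that these effects would ease the barrier. It reasoned that they could not remove the geometric penalty.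

And the shape of the crossing point? The forecaster pictured the hydrogen roughly midway between C7 and C8. It expected C7-H7 to be stretched at the transition state. It expected C8-H7 to be already shortened there. It expected C9-C8 to be considerably elongated. The forecaster judged the transition state central, with the hydrogen near the midpoint and the carbon-carbon bond largely broken.

Now to the calculation, and let us fix the terms: barriers are counted from the minimum at the reactant end of the path; unless something else is named they are given in electronic energy, in the gas phase, at B3LYP-D3(BJ)/def2-SVP. What does the whole step cost in energy? The calculation reports a reaction energy in electronic energy between the minima at the two ends of the path at B3LYP-D3(BJ)/def2-SVP in the gas phase that comes to 9.4 kcal/mol. And how high is the climb? Here you meet a barrier in electronic energy above the minimum at the reactant end of the path at B3LYP-D3(BJ)/def2-SVP in the gas phase that comes to 82.5 kcal/mol. The blind forecast of 58.0 kcal/mol for the barrier in electronic energy above the minimum at the reactant end of the path at B3LYP-D3(BJ)/def2-SVP in the gas phase lies 24.5 kcal/mol under the calculated value.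

Is the structure at the top a genuine saddle? The optimised geometry has a single imaginary frequency of 1110i cm-1. What moves in that mode? Of the stretching of the three forming and breaking bonds in the imaginary mode, C7-H7 makes up 72%. Of the stretching of the three forming and breaking bonds in the imaginary mode, C8-H7 makes up 20%. Of the stretching of the three forming and breaking bonds in the imaginary mode, C9-C8 makes up 8%.

Turn to the lengths, one bond at a time. Take C8-H7 now: the calculation has C8-H7 measuring 1.11 Å at the product end of the path and C8-H7 measuring 1.22 Å at the transition state. The forecast of 1.45 Å for C8-H7 is 0.23 Å longer than the calculated value. Over on C7, the path runs from C7-H7 measuring 1.10 Å at the reactant end of the path to C7-H7 measuring 1.68 Å at the transition state. The forecast of 1.35 Å for C7-H7 is 0.33 Å shorter than the calculated value. For the carbon-carbon bond, you have C9-C8 measuring 1.55 Å at the reactant end of the path and C9-C8 measuring 1.64 Å at the transition state.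

Lengths are one view, and the electrons give you another. One definition comes in here: the charges are IAO charges and the bond orders are of Wiberg's kind, in the IAO basis. What of the charges? On C7 the calculation has -0.09 e on C7 at the reactant end of the path and 0.18 e on C7 at the transition state. On C8 it has 0.49 e on C8 at the reactant end of the path and 0.35 e on C8 at the transition state.

Next, the bonds themselves. The forming and breaking bonds carry a C8-H7 bond order of 0.64, a C7-H7 bond order of 0.23 and a C9-C8 bond order of 0.72. Beside them stands a C9-C7 bond order of 1.00.

How much of each change is done? C8-H7 stands at 71% of its change in bond order. C7-H7 stands at 76% of its change in bond order. C9-C8 stands at 20% of its change in bond order. That bond is thus less broken at the transition state than the forecaster expected. As for the sequence, along the path C7-H7 changes before C9-C8. Along the path C8-H7 changes before C9-C8. The three forming and breaking bonds have made 56% of their change in bond order on average at the transition state.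

What kind of structure is this, then? The blind forecast that the transition state would be central holds: this is a central transition state.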